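For the step `O=C(C(F)(F)F)[C:7]1=[CH:5][C:2](=O)[C@@H:9]1F>>O=C(C(F)(F)F)/[C:7]([CH:5]=[C:2]=O)=[CH:9]/F`, how high is the barrier, how long is the breaking bond at the transition state, and where along the path does that transition state stand?

The forecaster could see the structures, the bonds that change, the level, the medium and what was asked; it could see no number of the calculation. As drawn, from left to right, this step is an electrocyclic ring opening of a cyclobutenone to a vinylketene.

The reactant `O=[C:2]1[CH:5]=[C:7](C(=O)C(F)(F)F)[C@H:9]1F` holds a four-membered ring. Its ring atoms are C2, the carbonyl carbon; C5, which bears a hydrogen; C7, which bears the trifluoroacetyl group; and C9, which bears a fluorine and a hydrogen. C5 and C7 share the ring double bond, and C2 is joined to C9 through the single bond that breaks. In the product `O=[C:2]=[CH:5]/[C:7](=[CH:9]\F)C(=O)C(F)(F)F` the ring is open, and C2 is the central carbon of the ketene. C9 keeps its fluorine and its hydrogen. C2-C5 rises to a double bond, C7-C9 rises to a double bond, and C5-C7 drops to a single bond.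

The forecaster reasoned that the fluorine on C9 would rotate inward during the opening. The forecaster argued, mistakenly, that its lone pairs would mix favourably with the developing orbital of the breaking bond; that stabilisation belongs to outward rotation, and on inward rotation the lone pairs are repelled by that bond's filled orbital. The forecaster expected this supposedly favourable mixing to bring the barrier down from that of an unsubstituted cyclobutenone. The forecaster thought that the trifluoroacetyl group on C7 would conjugate with the ring double bond and with the forming diene. That conjugation should stabilise the delocalised transition state and ease the opening further. The forecaster assumed that C2-C9 would be stretched at the transition state to the length usual for openings of this kind. The forecaster pictured a geometry roughly midway between closed ring and open ketene, and it judged that the transition state would be central.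

Now the energies: barriers are counted from the reactant at its lowest located minimum; unless something else is named they are given in free energy (low modes after Grimme, 1 atm), in the gas phase, at ωB97M-V/def2-TZVP//B3LYP-D3(BJ)/def2-SVP. The calculation gives a barrier in free energy (low modes after Grimme, 1 atm) above the reactant at its lowest located minimum at ωB97M-V/def2-TZVP//B3LYP-D3(BJ)/def2-SVP in the gas phase that comes to 33.9 kcal/mol. The blind forecast of 24.0 kcal/mol for the barrier in free energy (low modes after Grimme, 1 atm) above the reactant at its lowest located minimum at ωB97M-V/def2-TZVP//B3LYP-D3(BJ)/def2-SVP in the gas phase lies 9.9 kcal/mol under the calculated value. For the whole step it returns a reaction energy in free energy (low modes after Grimme, 1 atm) between the separate, relaxed molecules of the two sides at ωB97M-V/def2-TZVP//B3LYP-D3(BJ)/def2-SVP in the gas phase that comes to -11.5 kcal/mol.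

Turning to the breaking bond, the path runs from C2-C9 at 1.57 Å at the reactant end of the path to C2-C9 at 2.07 Å at the transition state. The forecast of 2.10 Å for C2-C9 is 0.03 Å longer than the calculated value and counts as a hit.

The charges are IAO charges and the bond orders are of Wiberg's kind, in the IAO basis, at B3LYP-D3(BJ)/def2-SVP. The carbonyl carbon carries a charge of 0.36 e on C2 at the reactant end of the path and a charge of 0.39 e on C2 at the transition state. The fluorine-bearing carbon carries a charge of 0.14 e on C9 at the reactant end of the path and a charge of 0.10 e on C9 at the transition state. The opening ring bond appears as C2-C9 with a bond order of 0.42; C2-C9 stands at 56% of its change in bond order. The optimised structure has C2-C5 with a bond order of 1.31, C7-C9 with a bond order of 1.25 and C5-C7 with a bond order of 1.38. Along the path the bonds change in one stage. The blind forecast that the transition state would be central holds: the transition state is central.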